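What could the forecaster see, and what not? It saw the drawn structures, the bonds that change, and the question. It saw no computed number. I start from the same place.

Partner A is `[CH3:4][C:3]1(C#N)C[CH2:1]1`, which bears C1, H4, C3 and C4, and partner B is `N[CH:6]=[O:9]`, which bears C6 and O9. I read the drawing of partner A. It has a ring of three carbons. C3 is a ring carbon, and it carries the cyano group and the methyl carbon C4. C1 is a ring methylene joined to C3. H4 sits on C4. In partner B, C6 is the carbonyl carbon, with an amino group on it, and O9 is the carbonyl oxygen.

Now the bookkeeping. C6-C1 forms. O9-H4 forms. C1-C3 breaks, so the small ring opens. C4-H4 breaks. C3-C4 rises to a double bond. C6-O9 drops to a single bond. The product is `C=C(C#N)CCC(N)O`. At the saddle point the reacting atoms make a ring of six.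

Next, the forecast. The forecaster pictured an ene-type hydrogen transfer. It reasoned that the ring bond of partner A would stand in for an alkene. It thought that the carbonyl group would act as the enophile. The forecaster argued that a three-membered ring should be a poor stand-in for an alkene, so that the electronic reorganisation would be costly. It reasoned that the amino group would donate into the carbonyl and should make it sluggish. The forecaster assumed that the cyano group would help with the density building on C3. From this the forecaster expected a barrier above that of an ordinary carbonyl-ene step but below that of a plain thermal ring cleavage. For C4-H4 the forecaster reasoned that the moving hydrogen would lie roughly midway yet nearer its origin. For C6-C1 it expected a long contact, because the nucleophilic partner should be weak and the ring carbon would only be starting to free itself. The forecaster judged that making and breaking would both be advanced but incomplete, and it expected a central transition state.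

Now I go to the calculation, geometry at the start. I take the new carbon-carbon contact. The optimised saddle point has a C6-C1 distance of 2.34 Å at the transition state. On that contact, the forecast of 2.20 Å for C6-C1 was 0.14 Å too short, which counts as a hit. I move to the hydrogen. It starts from a C4-H4 distance of 1.10 Å at the reactant end of the path. At the saddle point I find a C4-H4 distance of 1.47 Å at the transition state. The forecast of 1.35 Å for C4-H4 was 0.12 Å too short, which counts as a hit. The other two distances complete the six-membered array: an O9-H4 distance of 1.15 Å and a C1-C3 distance of 2.08 Å. H4 is thus closer to O9 than to C4, so the guess that it would lie nearer its origin does not hold.

How far have the bonds come? I need a convention: by bond order is meant the Wiberg bond order in the IAO basis, by charge the IAO charge, at B3LYP-D3(BJ)/def2-SVP. Then, bond by bond, C6-C1 has covered 33% of the way to its product bond order at the transition state, and O9-H4 has covered 60% of the way to its product bond order. On the breaking side, C1-C3 has covered 60% of the way to its product bond order, and C4-H4 has covered 64% of the way to its product bond order. Averaged, the four forming and breaking bonds have made 54% of their change in bond order on average. Where the saddle point lies on the path comes next: the blind forecast that the transition state would be central holds: the transition state is central.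

Now the energy. The convention comes ahead of any value: barriers are counted from the separated molecules; unless something else is named they are given in electronic energy, in the gas phase, at ωB97M-V/def2-TZVP//B3LYP-D3(BJ)/def2-SVP. I ask what it costs each partner to reach its shape. In the computed split, the 75.2 kcal/mol of electronic energy to distort partner A, the 11.5 kcal/mol of electronic energy to distort partner B and the electronic interaction energy of -25.0 kcal/mol between them add up to the barrier of 61.7 kcal/mol in electronic energy above the separated molecules at B3LYP-D3(BJ)/def2-SVP in the gas phase. I commit to the height itself. The reaction has a barrier in electronic energy above the separated molecules at ωB97M-V/def2-TZVP//B3LYP-D3(BJ)/def2-SVP in the gas phase that comes to 72.4 kcal/mol. Set against that height, the blind forecast of 48.0 kcal/mol for the barrier in electronic energy above the separated molecules at ωB97M-V/def2-TZVP//B3LYP-D3(BJ)/def2-SVP in the gas phase was 24.4 kcal/mol too low.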